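Note to self, on this step: `C[CH:8]=[N+:3]=[N-:9].C1C[CH:2]=[C:7](C2OCCO2)C1>>C[C@H:8]1[N:3]=[N:9][C@H:2]2CCC[C@@:7]12C1OCCO1`. On first sight of these structures the forecaster judged the alkene essentially unactivated. As drawn, from left to right, this step is a 1,3-dipolar cycloaddition of a diazo compound to an alkene. Partner A is `C[CH:8]=[N+:3]=[N-:9]`, which bears N3, C8 and N9, and partner B is `[CH:2]1=[C:7](C2OCCO2)CCC1`, which bears C2 and C7.

Reading the drawing before anything else. In partner A, C8 carries a methyl group and one hydrogen. C8 is joined to N3, which is joined to the terminal nitrogen N9. In partner B, C2 and C7 are the two ends of the double bond in a five-membered carbocycle. C2 carries one hydrogen, and C7 carries the cyclic acetal group, a second five-membered ring with two oxygens in it. In the product, C8-C7 and N9-C2 are new bonds, and a new ring closes through C8, N3, N9, C2 and C7. C7-C2 drops to a single bond, and so does C8-N3. C7 ends up bonded to four carbons, whereas C2 keeps its hydrogen.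

Back to the forecast, which started from those substituents. The forecaster reasoned that pairing the methyl-bearing C8 with the substituted C7 would add to the barrier. That addition was expected to come on top of the lack of activation in the alkene. The forecaster argued that the quaternary centre growing at C7 would hamper C8-C7, so that distance should stay comparatively long. The forecaster expected N9-C2, the bond to the methine carbon C2, to be long as well and a little longer than C8-C7. The forecaster also expected a strongly exothermic reaction with both forming bonds far from their final lengths, so the transition state should lie early.

Now the calculation, beginning with the saddle point itself. The optimised structure has a single imaginary frequency of 426i cm-1, and the path runs in one stage. Looking at the motion in that mode, of the stretching of the two forming bonds in the imaginary mode, C8-C7 makes up 58%, and of the stretching of the two forming bonds in the imaginary mode, N9-C2 makes up 42%.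

Next, the carbon-carbon contact. The path ends with C8-C7 at 1.56 Å at the product end of the path and passes the saddle point with C8-C7 at 2.30 Å at the transition state. The forecast of 2.30 Å for C8-C7 proved exactly right, which counts as a hit.

The nitrogen-carbon contact gets the same treatment. The product keeps N9-C2 at 1.48 Å at the product end of the path, and the saddle point has N9-C2 at 2.25 Å at the transition state. The forecast of 2.40 Å for N9-C2 proved 0.15 Å too long, which counts as a hit.

Lengths alone leave open how much bonding there is, so on to the electrons. Charges are IAO charges and bond orders are Wiberg bond orders in the IAO basis, at B3LYP-D3(BJ)/def2-SVP. The two forming bonds stand at a C8-C7 bond order of 0.31 at the transition state and an N9-C2 bond order of 0.30. Among the bonds inherited from the reactants, the same structure has a C8-N3 bond order of 1.29, a C7-C2 bond order of 1.52 and an N3-N9 bond order of 2.26. How far have the new bonds come? C8-C7 has covered 33% of the way to its product bond order, and N9-C2 has covered 31% of the way to its product bond order. C8-C7 and N9-C2 are about equally far along at the transition state, with a synchronicity of 0.97 at the transition state. The two forming bonds have made 32% of their change in bond order on average at the transition state. The blind forecast that the transition state would be early holds: this is an early transition state.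

How much charge has moved between the two molecules at this point? Partner A has given up 0.08 e of charge at the transition state, and partner B has taken up 0.08 e of charge at the transition state. For the separate molecules, the frontier orbitals come as the HOMO of partner A at -5.7 eV at B3LYP-D3(BJ)/def2-SVP and the LUMO of partner A at -1.2 eV at B3LYP-D3(BJ)/def2-SVP. The other molecule has the HOMO of partner B at -6.6 eV at B3LYP-D3(BJ)/def2-SVP and the LUMO of partner B at 0.3 eV at B3LYP-D3(BJ)/def2-SVP. Pairing these up across the two molecules, the gap from the HOMO of partner A to the LUMO of partner B at B3LYP-D3(BJ)/def2-SVP, 6.0 eV, is larger than the gap from the HOMO of partner B to the LUMO of partner A at B3LYP-D3(BJ)/def2-SVP, 5.4 eV.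

Energies are what remain, and they need their convention stated once: what follows is electronic energy at ωB97M-V/def2-TZVP on geometries from B3LYP-D3(BJ)/def2-SVP in the gas phase, with each barrier counted from the separated molecules, wherever nothing else is named. Across the whole step the calculation has a -45.7 kcal/mol reaction energy at ωB97M-V/def2-TZVP//B3LYP-D3(BJ)/def2-SVP in the gas phase, in electronic energy, between the separate, relaxed molecules of the two sides. What does it cost to bring the two molecules into their saddle-point shapes? The electronic distortion energy of partner B at B3LYP-D3(BJ)/def2-SVP in the gas phase, 8.8 kcal/mol, is smaller than that of partner A, 18.2 kcal/mol. Paying that cost and collecting the attraction between the distorted molecules closes the books: the 18.2 kcal/mol of electronic energy to distort partner A, the 8.8 kcal/mol of electronic energy to distort partner B and the electronic interaction energy of -18.4 kcal/mol between them add up to the barrier of 8.6 kcal/mol in electronic energy above the separated molecules at B3LYP-D3(BJ)/def2-SVP in the gas phase.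

That leaves the height of the climb itself, the number I want to remember from this step. The calculation has a barrier of 12.9 kcal/mol at ωB97M-V/def2-TZVP//B3LYP-D3(BJ)/def2-SVP in the gas phase, in electronic energy, above the separated molecules. The blind forecast of 22.0 kcal/mol for the barrier in electronic energy above the separated molecules at ωB97M-V/def2-TZVP//B3LYP-D3(BJ)/def2-SVP in the gas phase proved 9.1 kcal/mol too high.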